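Start with what the forecaster had on the desk: the two structures, the bond that changes, the level, the medium and the question being asked. Every number of the calculation stayed hidden from it. You get the same view now, so take a moment with it.

Here is the step as drawn: `O=[N+]([O-])c1cccc(-c2cc[c:7]([N:6]=[N+:8]=[N-:4])[n:9]c2)c1>>O=[N+]([O-])c1cccc(-c2cc[c:7]3[n:6][n:8][n:4][n:9]3c2)c1`.

What can you read off this? Look at the left side. C7 belongs to a six-membered ring and is bonded to the ring nitrogen N9. C7 also carries a chain of three nitrogens. N6 is bonded to C7, N8 stands in the middle of the chain with a formal plus charge, and N4 stands at its free end with a formal minus charge. Now look at the right side. N4 is bonded to N9. A five-membered ring now shares an edge with the six-membered ring. The bond that forms is N9-N4. The nitrophenyl group sits on a carbon of the six-membered ring and keeps its place on both sides.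

The step drawn here, read from left to right, is an azide-tetrazole ring closure.

Now put yourself in the forecaster's seat. What stands between the open chain and the new ring? The forecaster reasoned that the azide had to bend out of its linear shape toward N9. It reasoned that the barrier would arise mainly from this bending, with the new bond still too weak to pay for it. What about the nitrophenyl group? The forecaster argued that this group should make N9 a slightly weaker nucleophile. It concluded that this should push the barrier up a little.

Next, the forming bond. The forecaster expected it to stay long at the transition state, since much of the climb should go into bending and less into bonding. And the look of that transition state? The forecaster pictured a bond still unformed and an azide already bent a good deal. It also expected the closure to release some energy. It concluded that the transition state would be central.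

So you have three things to check: a barrier, a length and a look. Try your own estimate of each before you read on.

Now open the calculation. The level is ωB97M-V/def2-TZVP//B3LYP-D3(BJ)/def2-SVP in the gas phase and the energies are given in electronic energy, unless something else is named; a barrier is counted from the minimum at the reactant end of the path. Does anything lie between the two ends of the step? The path has a single stage.

How high is the climb? Keeping the structures of the saddle point and of the minima on both sides as B3LYP-D3(BJ)/def2-SVP gave them, the barrier in electronic energy above the minimum at the reactant end of the path in the gas phase is 21.1 kcal/mol at B3LYP-D3(BJ)/def2-SVP, 18.2 kcal/mol at B3LYP-D3(BJ)/6-31G(d), 24.0 kcal/mol at M06-2X/def2-TZVP, 21.3 kcal/mol at PBE0-D3(BJ)/def2-SVP and 20.5 kcal/mol at ωB97M-V/def2-TZVP. The blind forecast of 23.0 kcal/mol for the barrier in electronic energy above the minimum at the reactant end of the path at ωB97M-V/def2-TZVP//B3LYP-D3(BJ)/def2-SVP in the gas phase lies 2.5 kcal/mol over the calculated value.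

And what of the two ends of the path? Next comes a reaction energy in electronic energy between the minima at the two ends of the path at ωB97M-V/def2-TZVP//B3LYP-D3(BJ)/def2-SVP in the gas phase that comes to -3.4 kcal/mol.

What does a surrounding medium do to the climb? Going from the gas phase to a conductor-like polarizable continuum model of acetonitrile at B3LYP-D3(BJ)/def2-SVP, in electronic energy, lowers the barrier, counted from the reactant at its lowest located minimum, by 1.7 kcal/mol. With the second model of that same solvent, going from the gas phase to the SMD (solvation model based on density) continuum model of acetonitrile at B3LYP-D3(BJ)/def2-SVP, in electronic energy, lowers the barrier, counted from the reactant at its lowest located minimum, by 2.5 kcal/mol. Now the other solvent: going from the gas phase to a conductor-like polarizable continuum model of toluene at B3LYP-D3(BJ)/def2-SVP, in electronic energy, moves the barrier, counted from the reactant at its lowest located minimum, by 0.8 kcal/mol, which counts as about the same. And with its second model, going from the gas phase to the SMD (solvation model based on density) continuum model of toluene at B3LYP-D3(BJ)/def2-SVP, in electronic energy, lowers the barrier, counted from the reactant at its lowest located minimum, by 1.5 kcal/mol.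

Back to the molecule itself, and to the new bond. How long is it? The optimised structures give an N9-N4 distance of 1.35 Å at the product end of the path and an N9-N4 distance of 1.97 Å at the transition state. The forecast of 2.00 Å for N9-N4 is 0.03 Å longer than the calculated value and counts as a hit.

To follow the electrons as well, you need two terms: by bond order is meant the Wiberg bond order in the IAO basis, by charge the IAO charge, at B3LYP-D3(BJ)/def2-SVP. At the saddle point the calculation has N9-N4 with a bond order of 0.46 at the transition state, C7-N6 with a bond order of 1.20 and N8-N4 with a bond order of 2.09.

That leaves the look of the transition state. How far has the new bond come? N9-N4 stands at 38% of its change in bond order. The blind forecast that the transition state would be central does not hold: the saddle point is early.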